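`[Pd+:5]([c:3]1nc(N)nc2N(Cc3c(c(OC)c(C)cn3)C)CC(OC3CCCC3)=Nc21)(<-[OH:1][B-:2](O)(O)[c:4]1cccs1)<-[P:6](C(C)C)(C(C)C)C(C)C`

The step turns on a bond at Pd5 and a bond at B2: `[Pd+:5]([c:3]1nc(N)nc2N(Cc3c(c(OC)c(C)cn3)C)CC(OC3CCCC3)=Nc21)(<-[OH:1][B-:2](O)(O)[c:4]1cccs1)<-[P:6](C(C)C)(C(C)C)C(C)C>>[Pd:5]([c:3]1nc(nc2c1N=C(CN2Cc1ncc(C)c(c1C)OC)OC1CCCC1)N)(<-[OH:1][B:2](O)O)([c:4]1sccc1)<-[P:6](C(C)C)(C(C)C)C(C)C`. The bond Pd5-C4 is completed, and C4-B2 is lost. The step is a transmetalation from a bound boronate. In the drawing of the start, Pd5 carries C3, O1 and P6. C3 belongs to an aminopyrimidine ring, fused to a further ring that holds a cyclopentyloxy group on its imine carbon and a substituted pyridylmethyl group on its amine nitrogen. Energies and coordinates were taken from OrbMol v2 (a neural network potential). P6 belongs to triisopropylphosphine. O1 is a hydroxyl oxygen that gives both electrons to the metal, and B2 holds it along with further hydroxyl groups and a thienyl ring attached through C4. That ring is the group that moves. At the end B2 is neutral, with its hydroxyl groups still in place, O1 stays on Pd5, and the metal holds both aromatic rings.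

The drawing leaves several matters open. Where does C4 stand before the step? Which atoms face each other around Pd5? How far has the transfer gone at the transition state? What happens to the other bonds on the metal? C4 already touches Pd5 at the start, though the drawing shows no bond between the two. Around Pd5, C4 faces P6 and O1 faces C3 at the saddle. Pd5-C4 stands at 2.14 Å at the transition state, against 2.35 Å before the step and 2.06 Å after the step. C4-B2 goes from 1.65 Å before the step to 1.98 Å at the transition state. The bonds that stay on the metal complete the geometry. Pd5-P6 moves from 2.26 Å through 2.30 Å in the transition structure to 2.35 Å. Before the step Pd5-O1 is 2.16 Å, at the saddle point 2.17 Å. Pd5-C3 passes from 1.95 Å through 1.96 Å at the transition state to 1.95 Å. At the saddle point the angle P6-Pd5-C4 is 176°, after the step 178°. The potential approximates ωB97M-V/def2-TZVPD. The energy profile of the transfer comes next. This is one step of the cycle, from a complex taken as formed. The energies follow the same three points. Counting starts at the starting minimum, in gas-phase electronic energy, unless said otherwise. From the start to the saddle point the step has a barrier of 9.2 kcal/mol in electronic energy. The path was followed from a single starting conformer. Thermal corrections give 8.4 kcal/mol as the free energy of activation at 298 K (Grimme's treatment of low modes). The profile also carries a barrier of 14.9 kcal/mol in electronic energy for the way back. The end lies 5.7 kcal/mol below the start in electronic energy; in free energy at 298 K the end lies at -6.6 kcal/mol against the start.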